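`CC(=O)[C:4]#[N+:7][S-:9].Fc1cccc([CH:6]=[O:2])c1`

Two bonds have to be made, C4-C6 and S9-O2, and the claim to be tested is `CC(=O)[C:4]#[N+:7][S-:9].Fc1cccc([CH:6]=[O:2])c1>>CC(=O)[C:4]1=[N:7][S:9][O:2][C@H:6]1c1cccc(F)c1`. No bond is drawn as breaking outright, and nothing else in the drawing is taken on trust. On the left, C4 carries the acetyl group and stands in a triple bond to N7, which bears a positive formal charge; N7 is joined to S9, which bears a negative formal charge. In the other partner, C6 is the aldehyde carbon, double-bonded to O2, and it is attached to a benzene ring with a fluorine atom in the meta position. The right-hand side holds a five-membered ring. Read round it, the atoms run C4, N7, S9, O2, C6 and back to C4. N7 and S9 lose their formal charges: the right-hand side carries none. The acetyl group stays on C4 and the fluorophenyl ring stays on C6, so neither substituent adds a bond to be made. C6 carries one hydrogen on both sides and is drawn as a stereocentre on the right. C6-O2 drops to a single bond, and C4-N7, drawn triple on the left, is drawn double on the right.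

The step drawn here, read from left to right, is a 1,3-dipolar cycloaddition of a nitrile sulfide to a carbonyl group. This way round is one of two ways in which these two partners could add; calculation alone does not settle which way such partners take in an experiment.

Every figure that comes deserves its terms stated in advance: unless something else is named, an energy here is an electronic energy at B3LYP-D3(BJ)/def2-SVP in the gas phase and a barrier is counted from the complex of the two partners. The same care goes for the bonds: by bond order is meant the Wiberg bond order in the IAO basis, by charge the IAO charge.

How far apart do C4 and C6, and S9 and O2, actually stand near the start of the stretch? The point at 3% of the stretch of the path in which the bonds change has an electronic energy at B3LYP-D3(BJ)/def2-SVP in the gas phase of 8.9 kcal/mol above the complex of the two partners, with 2.49 Å for C4-C6 (bond order 0.06), 2.84 Å for S9-O2 (0.04).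

Where does the transition state lie? The transition state comes at 50% of the stretch of the path in which the bonds change. How high is that saddle point? The calculation gives a barrier of 20.0 kcal/mol in electronic energy above the complex of the two partners at B3LYP-D3(BJ)/def2-SVP in the gas phase. Beside that figure stands a barrier of 21.9 kcal/mol in electronic energy above the complex of the two partners at ωB97M-V/def2-TZVP//B3LYP-D3(BJ)/def2-SVP in the gas phase. Early or late, though, by the bond orders of C4-C6 and S9-O2? Early or late is judged here by the bond orders: on average the two forming bonds have come 40% of their way at the transition state (early under 40%, late over 60%), which makes it central; the place on the way, in per cent of the stretch, is a second measure. The path runs in one stage.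

How far have C4-C6 and S9-O2 come near the close of the stretch? The point at 97% of the stretch of the path in which the bonds change has an electronic energy at B3LYP-D3(BJ)/def2-SVP in the gas phase of 0.1 kcal/mol above the complex of the two partners, with 1.56 Å for C4-C6 (bond order 0.93), 1.95 Å for S9-O2 (0.76). The path goes on beyond the point at 97% of that stretch: the energy there is still 7.5 kcal/mol above the minimum at the product end of the path. The step as drawn comes out with a reaction energy of -7.4 kcal/mol in electronic energy between the minima at the two ends of the path at B3LYP-D3(BJ)/def2-SVP in the gas phase. On the same geometries the more reliable ωB97M-V/def2-TZVP gives this step a reaction energy of -22.3 kcal/mol.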